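`Br[c:5]1o[cH:8][cH:4][cH:2]1.O=C/[CH:6]=[CH:9]/Cl`

Let us start where the forecaster started, with nothing but the two drawn molecules. The forecaster thought of a cycloaddition in which the furan ring would supply four carbons and the chlorinated enal would supply two. The forecaster reasoned that the formyl group should make C9 the electrophilic end of the alkene, and that this end should seek the nucleophilic carbon of the ring. It reasoned that the bromine on C5 would drain electron density from that end of the ring. The forecaster concluded that C8-C9 should be the tighter of the two contacts at the saddle point, and that C5-C6 should remain the more open one. For the height of the climb, the forecaster argued that the aldehyde should help, while the ring would have to pay for giving up its delocalised state. The forecaster judged that the step should release only a limited amount of energy, so it expected a saddle point that would be central.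

Now we name things properly on the board: partner A is `Br[c:5]1[cH:2][cH:4][cH:8]o1`, which bears C2, C4, C5 and C8, and partner B is `O=C/[CH:6]=[CH:9]/Cl`, which bears C6 and C9. As drawn, C5-C6 forms and C8-C9 forms, and the ring oxygen ends up as a bridge in the product `O=C[C@@H]1[C@@H](Cl)[C@@H]2C=C[C@@]1(Br)O2`. The reacting atoms form a ring of six atoms at the transition state, and the arrangement we follow is endo, with the enal s-cis.

We begin with the geometry. On the bromine-bearing side, the optimised saddle point has C5-C6 at 2.63 Å at the transition state. The forecast of 2.55 Å for C5-C6 came out 0.08 Å too short, which counts as a hit. We move to the other end of the ring, where the structure shows C8-C9 at 1.84 Å. For this contact, the forecast of 2.15 Å for C8-C9 came out 0.31 Å too long.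

Next we ask how far each bond has come, and for that we need a convention: charges are IAO charges and bond orders are Wiberg bond orders in the IAO basis, at B3LYP-D3(BJ)/def2-SVP. On that scale C5-C6 has covered 21% of the way to its product bond order at the transition state, and C8-C9 has covered 64% of the way to its product bond order. The motion across the saddle point carries a single imaginary frequency of 393i cm-1, and within it C8-C9 makes up 86% of the stretching of the two forming bonds in the imaginary mode. We also want one figure for the pair: on average the two forming bonds stand at 42% of their change in bond order at the transition state. As to where the saddle point lies along the path, the blind forecast that the transition state would be central holds: the saddle point is central.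

How much charge passes between the two molecules? In the calculation, partner A has given up 0.27 e of charge at the transition state. The frontier orbitals give us two gaps to look at: the gap from the HOMO of partner B to the LUMO of partner A at B3LYP-D3(BJ)/def2-SVP, 7.2 eV, is larger than the gap from the HOMO of partner A to the LUMO of partner B at B3LYP-D3(BJ)/def2-SVP, 4.0 eV.

That leaves the energies, and again we fix the convention before we write one down: the level is ωB97M-V/def2-TZVP//B3LYP-D3(BJ)/def2-SVP in the gas phase and the energies are given in electronic energy, unless something else is named; a barrier is counted from the separated molecules. We split the climb into its parts, and for the cost of bending the two molecules the electronic distortion energy of partner A at B3LYP-D3(BJ)/def2-SVP in the gas phase, 17.9 kcal/mol, and that of partner B, 18.6 kcal/mol, are about the same. Against that cost stands an electronic interaction energy of -22.3 kcal/mol between the two distorted partners at the transition state at B3LYP-D3(BJ)/def2-SVP in the gas phase. For the product side, the computed value is a -14.9 kcal/mol reaction energy in electronic energy between the separate, relaxed molecules of the two sides at ωB97M-V/def2-TZVP//B3LYP-D3(BJ)/def2-SVP in the gas phase. With the geometry method alone we get a 14.3 kcal/mol barrier in electronic energy above the separated molecules at B3LYP-D3(BJ)/def2-SVP in the gas phase. The refined energy yields a 19.6 kcal/mol barrier in electronic energy above the separated molecules at ωB97M-V/def2-TZVP//B3LYP-D3(BJ)/def2-SVP in the gas phase. The blind forecast of 19.0 kcal/mol for the barrier in electronic energy above the separated molecules at ωB97M-V/def2-TZVP//B3LYP-D3(BJ)/def2-SVP in the gas phase came out 0.6 kcal/mol too low, which counts as a hit.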